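In `c1([N+]([O-])=O)c2CC[C@H](c3ccncc3)Cc2c(C)n[c:7]1[O-:3].[CH3:6][Cl:5]>>[O:3]([c:7]1c(c2c(C[C@H](CC2)c2ccncc2)c(n1)C)[N+]([O-])=O)[CH3:6].[Cl-:5]`, the bonds at stake are O3-C6 and C6-Cl5: O3-C6 forms and C6-Cl5 breaks. The carbon C6 belongs to both bonds, so the two changes meet at one atom.

What happens here is a displacement of halide from an alkyl halide by an aryloxide.

What stands around the reacting atoms? O3 carries a formal negative charge and is bonded to C7. C7 is a ring carbon with the ring nitrogen on one side and a carbon bearing the nitro group on the other. C6 is a methyl carbon: three hydrogens and Cl5 are its four neighbours. In the product, C6 holds three hydrogens and O3, and Cl5 is a chloride ion.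

What lies further out? The substrate has its pyridine ring fused to a six-membered carbocycle, and that carbocycle bears a second pyridine ring.

The drawing gives no lengths and no energies. Open for now are the geometry of the transition state, the direction of electron flow and the height of the barrier.

How long are the two bonds in each picture? The chloromethane carries C6-Cl5 of length 1.81 Å in the path's first minimum. The transition state shows O3-C6 measuring 1.98 Å and C6-Cl5 at 2.28 Å in the transition state. The methoxy group of the product has O3-C6 of length 1.46 Å at the product end.

Lengths give one measure and bond orders another: GFN2-xTB yielded charges and Wiberg bond orders. How much bond is there in each contact? The saddle point has a bond order of 0.36 for O3-C6 at the saddle point beside a bond order of 0.51 for C6-Cl5.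

O3 is bonded to C7 as well, by a bond drawn single on both sides. What is its bond order in the same picture? The computation returns a bond order of 1.41 for C7-O3.

Which partner gives electrons? The substrate has given up charge at the saddle point, and the chloromethane has taken up charge at the saddle point.

What remains is the height of the step. OrbMol v2 (a neural network potential) supplied the geometries and energies. For the energies, barriers count from the partners' complex, in gas-phase free energy (low modes treated after Grimme, 298 K, 1 atm), where nothing else is named. How high is it? In the calculation, this step has a 19.2 kcal/mol barrier. The barrier belongs to one starting conformer. The potential imitates ωB97M-V in def2-TZVPD.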